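`COC(=O)c1ccc([C@@:1]2(C(F)(F)F)[CH2:5][C:6](=O)[O:3]2)cc1`

Two bonds have to break, C5-C6 and C1-O3, and both belong to the lactone ring on the left of this reaction: `COC(=O)c1ccc([C@@:1]2(C(F)(F)F)[CH2:5][C:6](=O)[O:3]2)cc1>>COC(=O)c1ccc([C:1](C(F)(F)F)=[CH2:5])cc1.O=[C:6]=[O:3]`. As drawn, from left to right, this step is a loss of carbon dioxide from a beta-lactone ([2+2] cycloreversion to an alkene).

The molecule on the left is a benzene ring with two groups para to each other: a methyl ester and a four-membered lactone ring. Round that lactone ring the atoms run C1, C5, C6, O3 and back to C1. C1 carries the benzene ring and a trifluoromethyl group beside its two ring bonds, to C5 and to O3, and it is drawn as a stereocentre. C5 is a methylene carbon with two hydrogens, bonded to C1 and C6. C6 is the carbonyl carbon of the lactone: it holds a double bond to an oxygen outside the ring, an atom without a label, and single bonds to C5 and O3. O3 is the ring oxygen, bonded to C1 and C6 and to nothing else.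

With C5-C6 and C1-O3 broken, the lactone ring opens into two molecules. C5-C1 rises to a double bond, which gives an alkene with a methylene end at C5, and C1 now bears the benzene ring, the trifluoromethyl group and that double bond. O3-C6 rises to a double bond, and C6 now holds two double bonds to oxygen, in carbon dioxide. The ester group and the trifluoromethyl group stay where they are drawn, and C5 keeps both its hydrogens.

In this class one molecule passes through the saddle point; level, geometries and harmonic frequencies: B3LYP-D3(BJ)/def2-SVP, gas phase; both barriers count from the reactant at its lowest located minimum. Added here is the change in zero-point energy, the energy that a molecule's vibrations keep even at absolute zero. A correction of -2.2 kcal/mol leads from 38.4 kcal/mol in electronic energy to 36.2 kcal/mol with zero-point energy. 170 reactions of the class are counted: their median correction is -2.4 kcal/mol, and four of five run from -2.8 kcal/mol to -2.0 kcal/mol. Among these reactions a correction of -2.4 kcal/mol brought the electronic barrier to the one with zero-point energy, within a margin of 0.4 kcal/mol, in at least four cases in five. What the median correction gives here, 36.0 kcal/mol, misses the computed 36.2 kcal/mol by 0.2 kcal/mol: inside the margin. B3LYP-D3(BJ)/def2-SVP puts this step's electronic barrier too low: on the same geometries ωB97M-V/def2-TZVP gives 46.6 kcal/mol.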